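I start with what is drawn on the two reagents. The azide `CC[N:5]=[N+:4]=[N-:2]` has an ethyl group on N5, and nothing else sits on its chain of three nitrogens: N5 is joined to N4, which bears the formal plus charge, and N4 is joined to N2, the terminal nitrogen, which bears the formal minus charge. The alkene `N#C[C:7](C#N)=[CH2:6]` is unsymmetrical as drawn: C6 is a bare methylene end with two hydrogens on it, and C7 carries both cyano groups and no hydrogen. So the two ends of the azide differ, and the two ends of the alkene differ as well. The drawing pairs them in one particular way: the substituted nitrogen N5 goes to the methylene end C6, and the terminal nitrogen N2 goes to C7, the carbon with the two cyano groups. That gives `CC[N:5]1[N:4]=[N:2][C:7](C#N)(C#N)[CH2:6]1`, a ring of five atoms with the ethyl group on N5 and both cyano groups on C7. The ring runs N5, N4, N2, C7, C6 and back to N5.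

The step drawn here, read from left to right, is a 1,3-dipolar cycloaddition of an azide to an alkene.

Two bonds form, N5-C6 and N2-C7. C6-C7 drops to a single bond, and N5-N4 drops to a single bond. What the drawing leaves open is how high the step stands and in what order its bonds change.

Here the level is B3LYP-D3(BJ)/def2-SVP in the gas phase, energies are told in electronic energy and a barrier is measured from the complex of the two partners, save where something else is named. By bond order is meant the Wiberg bond order in the IAO basis.

Start with the two atom pairs that must join, N5 with C6 and N2 with C7. 1% of the way along the stretch of the path in which the bonds change, the electronic energy at B3LYP-D3(BJ)/def2-SVP in the gas phase lies 3.9 kcal/mol above the complex of the two partners; N5-C6 measures 2.46 Å (bond order 0.09), N2-C7 measures 2.88 Å (0.03).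

Where on this stretch does the transition state lie? The transition state lies at 44% of the stretch of the path in which the bonds change. How high does it stand? The climb to it comes out as a barrier of 13.5 kcal/mol in electronic energy above the complex of the two partners at B3LYP-D3(BJ)/def2-SVP in the gas phase. Beside that stands a barrier of 16.4 kcal/mol in electronic energy above the complex of the two partners at ωB97M-V/def2-TZVP//B3LYP-D3(BJ)/def2-SVP in the gas phase.

Which of the two new bonds has come further at the transition state? At the transition state, N5-C6 is further along than N2-C7. How far along are the two bonds there, taken over both? The two forming bonds have made 36% of their change in bond order at the transition state, on average: by that measure (under 40% early, over 60% late) it is early; where it lies on the way, in per cent of the stretch, is another measure. And do N5-C6 and N2-C7 change together or one after the other? Along the path N5-C6 changes before N2-C7. At what point on the stretch has each bond made half of its change? N5-C6 has made half of its change by 44% of the stretch of the path in which the bonds change, and N2-C7 has made half of its change by 67% of that stretch. The path has a single stage.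

The bonds to look at next are again N5-C6 and N2-C7, now beyond the transition state. 50% of the way along the stretch of the path in which the bonds change, the electronic energy at B3LYP-D3(BJ)/def2-SVP in the gas phase lies 12.8 kcal/mol above the complex of the two partners; N5-C6 measures 1.81 Å (bond order 0.59), N2-C7 measures 2.41 Å (0.27). The point at 50% of that stretch is not the path's end: its energy stands 25.4 kcal/mol above the minimum at the product end of the path. The step has a reaction energy of -12.6 kcal/mol in electronic energy between the minima at the two ends of the path at B3LYP-D3(BJ)/def2-SVP in the gas phase.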